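At the reactant end of the path, no bond has started to change yet. What reaction runs from this end to the other? The reaction as drawn is `CC(=O)OC[C:5](=[O:3])[CH2:7][SiH:4](C)C>>CC(=O)OC[C:5]([O:3][SiH:4](C)C)=[CH2:7]`. As drawn, from left to right, this step is a 1,3-shift of a silyl group from carbon to oxygen.

What is the molecule at the reactant end? It is a ketone. C5 is the carbonyl carbon, and O3 is doubly bonded to C5 and to nothing else. C5 carries two carbon arms. One arm is C7, a methylene carbon with two hydrogens, and C7 carries Si4. The other arm is an unlabelled methylene carbon bonded to the oxygen of an acetate ester: an acetoxymethyl group. Si4 is a silicon atom with four bonds: to C7, to one hydrogen and to two methyl groups.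

What is the molecule at the product end? It is a silyl enol ether. C5 still carries the acetoxymethyl group. C7 is now a terminal methylene carbon, doubly bonded to C5, with the same two hydrogens. O3 is singly bonded to C5 and also bonded to Si4. Si4 again has four bonds: to O3, to its hydrogen and to its two methyl groups.

Which bonds change? Si4-O3 forms. Si4-C7 breaks. C7-C5 rises to a double bond. C5-O3 drops to a single bond. All four changes belong to the same step. One bond forms, one breaks, and the other two stay between the same atoms and change order. Si4 exchanges a carbon partner for an oxygen partner, and the double bond at C5 passes from O3 to C7.

What do the reacting atoms bear beyond these four bonds? C5 bears the acetoxymethyl group at both ends of the path, and the ester oxygen stands two bonds from C5. The ester group holds a carbon-oxygen double bond of its own, and no bond of that group changes. C7 bears its two hydrogens. Si4 bears its hydrogen and its two methyl groups. O3 bears no group in the reactant and bears only Si4 in the product, beside C5.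

Do the two ends differ in composition or charge? Reactant and product hold the same atoms, and neither carries a formal charge as drawn.

Energies are electronic, at B3LYP-D3(BJ)/def2-SVP in the gas phase, counted from the minimum at the reactant end of the path; how far a bond has come means the share made of its change in Wiberg bond order between the path's two ends. The barrier comes to 35.4 kcal/mol, the reaction energy to -6.2 kcal/mol. The saddle point has Si4-O3 at 1.99 Å (bond order 0.40) and Si4-C7 at 2.28 Å (bond order 0.37).

The 136 steps of its class, computed alike, have a median of 54% for how far the two forming and breaking bonds have come at the saddle point, and eight of ten lie between 52% and 55%; here it is 54% on the mean: this step lies at that median. Up to a reaction energy of -7.9 kcal/mol, their median, these steps make up the more downhill half, with saddle points at a median of 53%; the other half at 54%: within a point of each other: in this class the two halves do not part; this step is of the less downhill half. Beside two other classes computed alike, from the most downhill on, each with its median reaction energy and the median of how far the bonds have come at its saddle points: an intramolecular Diels-Alder reaction, 342 steps: -36.4 kcal/mol, 35%; a 1,4-shift of a hydrogen from the syn alkyl group of a carbonyl oxide to its end oxygen, 39 steps: -17.0 kcal/mol, 43%; this step's class, 136 steps: -7.9 kcal/mol, 54%. Eight of ten or more of the steps of this step's class keep within 2 points of its median; allow for as much on a next step of the class.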